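What does the barrier of this step come to, and what should I allow for on the next step of its kind?

Let us read the groups off the drawing: `C[N+:2]([B-:7](F)(F)[CH2:4][C:6](c1ccco1)=[CH2:3])=[CH2:1]>>C[N:2]([B:7](F)F)[CH2:1][CH2:3][C:6](c1ccco1)=[CH2:4]`. In the reactant, B7 carries two fluorine atoms and the formal negative charge, and it is bonded to N2 and to the methylene carbon C4. N2 carries a methyl group and the formal positive charge, and it is doubly bonded to the methylene carbon C1. Next to C4 stands C6, which bears a furyl group, joined through the ring carbon beside the oxygen, and is doubly bonded to the methylene end C3.

As drawn, from left to right, this step is a transfer of the allyl group from boron to the imine carbon within the adduct of an allylborane with an imine, over a ring of six, giving an aminoborane.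

Now take the bonds one by one. C3-C1 forms and C4-B7 breaks. C6-C4 rises to a double bond, C3-C6 drops to a single bond, and N2-C1 drops to a single bond as well. At the saddle point the six reacting atoms, C1, N2, B7, C4, C6 and C3, form a ring in the boat shape. The product has C1 and C3 as a new chain of two methylene carbons from N2 to C6, and C4 is the new methylene end on C6. B7 now bears just N2 and its two fluorine atoms, and the formal charges are gone.

On geometries from B3LYP-D3(BJ)/def2-SVP throughout: electronic energies in the gas phase, with barriers from the reactant at its lowest located minimum. This step's barrier reads 10.6 kcal/mol at B3LYP-D3(BJ)/def2-SVP and 11.5 kcal/mol at B3LYP-D3(BJ)/def2-TZVP, a move by +0.9 kcal/mol. In its class the 192 steps computed alike have a median move of +1.4 kcal/mol; eight of ten are found in the span from +1.0 kcal/mol to +1.9 kcal/mol: this step lies under the lower end of that span. For a next step of this class computed alike, add the class's median to its barrier at B3LYP-D3(BJ)/def2-SVP and allow 0.5 kcal/mol either way for the barrier at B3LYP-D3(BJ)/def2-TZVP: among the steps counted the allowance covered eight of ten or more. Left as it stands, this step's 10.6 kcal/mol at B3LYP-D3(BJ)/def2-SVP lies 0.9 kcal/mol from its barrier at B3LYP-D3(BJ)/def2-TZVP; with the median added the sum reads 12.0 kcal/mol and misses by 0.5 kcal/mol: within the allowance; the allowance is the greater distance from the median to an end of the span, so a step past the end nearer the median may still lie within it. This step belongs to the 192 steps counted.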